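The step `O=[C:7]=[CH:1][CH:5]=[CH2:8]>>O=[C:7]1[CH:1]2[CH2:8][CH:5]12` starts from an open-chain vinylketene, `[CH2:8]=[CH:5][CH:1]=[C:7]=O`, in which a ketene group and a vinyl group stand next to each other, joined through C1 and C5. In this step, as in every member of its class, two carbon-carbon bonds form and two carbon-carbon double bonds become single bonds; the members are steps that start from one molecule, all from a public data set and recomputed here. Membership goes by the changing bonds and by which of them share an atom, not by what else the molecule bears; the largest member has 9 non-hydrogen atoms.

The reacting carbons form an unbranched chain that runs C7, C1, C5, C8. On C7 sits the oxygen of the ketene group, held by a double bond, and C7 carries no hydrogen. C1, next to C7, carries one hydrogen, and C5, the inner carbon of the vinyl group, also carries one hydrogen. C8 is the methylene end of the chain, with two hydrogens. No other substituent stands on any of the four carbons. Each end of the chain bonds to the inner carbon two positions along it: C1-C8 forms as a new bond, and C5-C7 forms as a new bond. C1-C7 drops to a single bond, and C5-C8 drops to a single bond. The product, `O=[C:7]1[CH:1]2[CH2:8][CH:5]12`, is a bicyclic ketone in which two three-membered rings share the bond between C1 and C5. C7 now bears the carbonyl oxygen and single bonds to C1 and C5, C8 is a methylene bridge between the same two carbons, and C1 and C5 each bear one hydrogen and three carbon neighbours.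

Both barriers are electronic energies in the gas phase, counted from the minimum at the reactant end of the path, on geometries from B3LYP-D3(BJ)/def2-SVP. The barrier of this step: 64.4 kcal/mol at M06-2X/def2-TZVP; 65.9 kcal/mol at ωB97M-V/def2-TZVP; the move, +1.5 kcal/mol. Of its class 53 steps are computed alike: for them that move has a median of -0.8 kcal/mol, and eight of ten lie between -2.1 kcal/mol and +1.3 kcal/mol: this step lies over the upper end of that span. The class's median move, -0.8 kcal/mol, is smaller than the allowance, so it is the allowance that counts; the barrier at ωB97M-V/def2-TZVP of a next step computed alike is estimated by its barrier at M06-2X/def2-TZVP with the class's median added, give or take 2.1 kcal/mol: the sum lay that near in eight of ten or more of the steps counted. If nothing is added, this step's barrier at M06-2X/def2-TZVP is 1.5 kcal/mol off the one at ωB97M-V/def2-TZVP; once the median is added the distance is 2.3 kcal/mol (the sum: 63.6 kcal/mol): outside the allowance; on this step the median added makes the miss larger, not smaller. This step is one of the 53 steps counted.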